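Exam question: follow the step `C[C:6]1=[C:2](C)[C@@H:5](C(F)F)[C:7]1=O>>C[C:6](/[C:2](C)=[CH:5]\C(F)F)=[C:7]=O` from the reactant end of its path to the product end, and state where its transition state lies, how high it stands and how its bonds change.

The reactant is drawn with a four-membered ring. Around that ring, C6 and C2 are joined by the drawn double bond, and each of them carries a methyl group. C2 is also bonded to C5, which carries one hydrogen and the difluoromethyl group. C7 is the carbonyl carbon, bonded to its oxygen and to the two ring atoms C6 and C5.

Now read across the arrow. C7-C5 breaks, so the ring is lost. C7-C6 rises to a double bond, which leaves C7 bonded to C6 and to its oxygen alone. C2-C5 rises to a double bond, and C6-C2 drops to a single bond. In the drawn product, C6 keeps its methyl group, C2 keeps its methyl group, and C5 keeps its hydrogen and the difluoromethyl group. One bond breaks, no bond forms, and the other three bonds change their order.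

The step drawn here, read from left to right, is an electrocyclic ring opening of a cyclobutenone to a vinylketene.

Three things are open. Where along the path does the transition state lie? How high does it stand? Do the four bonds change in one go, or one after the other?

Two conventions come in here. Unless something else is named, an energy here is an electronic energy at B3LYP-D3(BJ)/def2-SVP in the gas phase, and a barrier is counted from the minimum at the reactant end of the path. The bond orders are of Wiberg's kind, in the IAO basis and the charges are IAO charges.

The place to look is C7-C5, the link between the carbonyl carbon and the carbon that bears the difluoromethyl group. In the calculation, at 23% of the stretch of the path in which the bonds change the electronic energy at B3LYP-D3(BJ)/def2-SVP in the gas phase is 17.8 kcal/mol above the minimum at the reactant end of the path, with C7-C5 at 1.80 Å (bond order 0.74).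

Where on that stretch does this breaking bond reach the midpoint of its change? C7-C5 is half changed at 50% of the stretch of the path in which the bonds change.

The next place to look is the saddle point, again at the distance between C7 and C5. At 63% of the stretch of the path in which the bonds change the electronic energy at B3LYP-D3(BJ)/def2-SVP in the gas phase is 29.9 kcal/mol above the minimum at the reactant end of the path, with C7-C5 at 2.23 Å (bond order 0.33). At 63% of that stretch the path is not yet at its end: the energy there lies 20.4 kcal/mol above the minimum at the product end of the path. The step carries a 9.5 kcal/mol reaction energy in electronic energy between the minima at the two ends of the path at B3LYP-D3(BJ)/def2-SVP in the gas phase.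

Where, then, does the transition state lie? The transition state comes at 63% of the stretch of the path in which the bonds change, and judged by how far the bond changes have come, the transition state is late.

How high is this saddle point? The calculation gives a barrier in electronic energy above the minimum at the reactant end of the path at B3LYP-D3(BJ)/def2-SVP in the gas phase that comes to 29.9 kcal/mol. Beside it stands a barrier in electronic energy above the minimum at the reactant end of the path at ωB97M-V/def2-TZVP//B3LYP-D3(BJ)/def2-SVP in the gas phase that comes to 32.4 kcal/mol.

And the four bonds? Along the path the bonds change in one stage.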